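Read as drawn, the reaction `C[C:1](/[CH:9]=[C:7](/c1ccc(Cl)cc1)[CH:8]=[CH2:5])=[C:2]=O>>C[C:1]1=[CH:9][C:7](c2ccc(Cl)cc2)=[CH:8][CH2:5][C:2]1=O` places a methyl group on C1 and a para-chlorophenyl group on C7, and it has an oxygen on C2. The step drawn here, read from left to right, is a six-electron ring closure of a dienylketene to a cyclohexa-2,4-dienone. The reactant is an open chain of six carbons, running C2, C1, C9, C7, C8, C5. At one end stands the ketene carbon C2, which bears the oxygen through a double bond and is joined through another double bond to C1. C1 holds the methyl group and is joined by a single bond to C9, a carbon with one hydrogen. C9 is doubly bonded to C7, which holds the aryl group and is joined by a single bond to C8. C8 has one hydrogen and is doubly bonded to C5, the methylene carbon at the other end of the chain. The one bond that forms is C2-C5, which joins the two ends of the chain. The other bonds that change lie along the chain: C1-C9 rises to a double bond, C7-C8 rises to a double bond, and C2-C1, C9-C7 and C8-C5 each drop to a single bond. The product `C[C:1]1=[CH:9][C:7](c2ccc(Cl)cc2)=[CH:8][CH2:5][C:2]1=O` has a new six-membered carbon ring, in which C2 is a ring carbonyl carbon and C5 is a ring methylene bonded to it. Gas phase, electronic energies, barriers from the minimum at the reactant end of the path; the geometries come from B3LYP-D3(BJ)/def2-SVP. The barrier of this step: 6.4 kcal/mol at B3LYP-D3(BJ)/def2-SVP; 10.0 kcal/mol at ωB97M-V/def2-TZVP; the move, +3.6 kcal/mol. Eight of ten of the 53 steps of its class computed alike show a move between +3.3 kcal/mol and +3.9 kcal/mol, with a median of +3.7 kcal/mol: this step lies inside that span. The barrier at B3LYP-D3(BJ)/def2-SVP with the class's median added came within 0.4 kcal/mol of the barrier at ωB97M-V/def2-TZVP in eight of ten or more of these steps: allow for as much on a next step of the class. This step's own sum, 10.1 kcal/mol, misses its barrier at ωB97M-V/def2-TZVP by 0.1 kcal/mol: within the allowance; taken as it is, the barrier at B3LYP-D3(BJ)/def2-SVP misses that at ωB97M-V/def2-TZVP by 3.6 kcal/mol; this step is itself among the 53 steps counted.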